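Start with the ring of atoms in which the bonds change: in `N#C[C:2]#[N+:8][O-:9].O=C1C=C(Br)C(=O)[CH:7]=[CH:6]1>>N#C[C:2]1=[N:8][O:9][C@H:7]2C(=O)C(Br)=CC(=O)[C@@H:6]12`, the reacting atoms C2, N8, O9, C7 and C6 form a ring of five atoms at the transition state.

What does each reactant bring to that ring? The nitrile oxide `N#C[C:2]#[N+:8][O-:9]` brings three atoms in a row: C2, N8 and O9. C2 carries a cyano group and is triply bonded to N8; N8 bears a formal positive charge and O9 a formal negative one. The bromoquinone `O=C1[CH:6]=[CH:7]C(=O)C(Br)=C1` brings two atoms, C6 and C7. Look at its six-membered ring: it holds two carbonyl groups and two carbon-carbon double bonds. One of those double bonds carries the bromine. The other is C6-C7, with a hydrogen on each carbon, and that is the one that reacts.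

Which atom goes to which? You read it off the product: C2 bonds to C6, and O9 bonds to C7. How do you tell C6 from C7? C7 is joined to the carbonyl carbon that is itself bonded to the bromine-bearing carbon; C6 is joined to the other carbonyl carbon.

And the old bonds? C2-C6 forms and O9-C7 forms in the same step. C6-C7 drops to a single bond. C2-N8 goes from triple to double as drawn, and the formal charges on N8 and O9 are gone in the product.

What do you have at the end? A bicyclic product, in which the new ring shares C6-C7 with the old quinone ring. C2 keeps its cyano group, C6 and C7 keep their hydrogens, and the bromine stays on its ring carbon. Both carbonyl groups remain in place.

Each number in a solvent rests on single points at the gas-phase geometries, in electronic energy at B3LYP-D3(BJ)/def2-SVP, and is set against the gas phase; the barrier is counted from the complex of the two partners; up to 0.5 kcal/mol counts as about the same. For this step the calculation gives a barrier of 14.6 kcal/mol in the gas phase. For acetonitrile, the conductor-like model lowers the barrier by 0.2 kcal/mol; SMD raises it by 0.1 kcal/mol: both count as about the same as in the gas phase. For toluene, the conductor-like model lowers the barrier by 0.1 kcal/mol; SMD raises it by 0.7 kcal/mol: the first counts as about the same as in the gas phase. Acetonitrile and toluene leave the barrier about where the other does, 0.1 kcal/mol apart, both in the conductor-like model. Charges are IAO charges. The labelled atoms are C2, N8 and O9 of the nitrile oxide and C6 and C7 of the quinone ring, and at them C2-C6 and O9-C7 form, C6-C7 drops to a single bond and C2-N8 goes from triple to double as drawn. At the transition state the labelled atoms bear 0.15 e less charge, signs aside, than at the reactant end of the path. Of every 100 steps computed alike whose labelled atoms bear over 0.10 e less charge, signs aside, at the transition state, acetonitrile in the conductor-like model lowers the barrier in 30, leaves it about the same in 35 and raises it in 35: this step is one of the 35 with about the same barrier; in SMD acetonitrile leaves this step's barrier about the same.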